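What barrier does each of the four paths from `C=[N+](C)[N-]C(=O)OC` and `C=COC` have, and what goes with the lower barrier?

Start with the structures as drawn. In `COC(=O)[N-:1][N+:6](C)=[CH2:8]`, N1 bears the ester group and a formal negative charge. Its neighbour N6 bears a methyl group and a formal positive charge, and it is double-bonded to C8, a methylene end. In `CO[CH:4]=[CH2:7]`, C4 bears the methoxy group and C7 is the methylene end of the double bond.

Two bonds form on every path, and the fork lies in which carbon of the double bond goes to which end of the other molecule. On the two substituted carbon at carbon paths, C8-C4 and N1-C7 form: `COC(=O)[N-:1][N+:6](C)=[CH2:8].CO[CH:4]=[CH2:7]>>COC(=O)[N:1]1[N:6](C)[CH2:8][C@H:4](OC)[CH2:7]1`. On the two substituted carbon at nitrogen paths, C8-C7 and N1-C4 form: `COC(=O)[N-:1][N+:6](C)=[CH2:8].CO[CH:4]=[CH2:7]>>COC(=O)[N:1]1[N:6](C)[CH2:8][CH2:7][C@H:4]1OC`. On all four paths C8-N6 drops to a single bond, and C4-C7 drops to a single bond as well. Within each pair the bonds are the same, and the paths go by the names exo and endo. The exo substituted carbon at carbon path leads to `COC(=O)N1C[C@@H](OC)CN1C`, the endo substituted carbon at carbon path to `COC(=O)N1C[C@H](OC)CN1C`, the exo substituted carbon at nitrogen path to `COC(=O)N1[C@H](OC)CCN1C` and the endo substituted carbon at nitrogen path to `COC(=O)N1[C@@H](OC)CCN1C`. Within each pair the products as drawn are mirror images, and each path gives both enantiomers. Each product is a ring of five atoms.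

The forecaster reasoned that C7 would be the nucleophilic end of the ether and that C8 would be the electrophilic end of its partner. The forecaster expected that joining these two ends and giving C4 to N1 would lead to the lower barriers. The forecaster argued that the reversed orientation would fight the polarization of both partners and would push the methoxy group toward the methyl group on N6. Among the substituted carbon at nitrogen paths, endo should lie slightly below exo since the oxygen lone pairs could interact with positive character on N6, which the forecaster mistakenly took to be developing, though N6 starts with a formal positive charge and loses it as the ring forms. Among the substituted carbon at carbon paths, exo should lie below endo since an endo methoxy group would collide with the methyl group on N6.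

The energies come next: the level is ωB97M-V/def2-TZVP//B3LYP-D3(BJ)/def2-SVP in the gas phase and the energies are given in electronic energy, unless something else is named; a barrier is counted from the separated molecules. The blind forecast that the barriers would rise in the order the endo substituted carbon at nitrogen path, the exo substituted carbon at nitrogen path, the exo substituted carbon at carbon path and the endo substituted carbon at carbon path holds as far as the calculation tells them apart: in rising order of the barrier in electronic energy above the separated molecules at ωB97M-V/def2-TZVP//B3LYP-D3(BJ)/def2-SVP in the gas phase: the exo substituted carbon at nitrogen path, 5.0 kcal/mol, and the endo substituted carbon at nitrogen path, 5.1 kcal/mol, about the same; the endo substituted carbon at carbon path, 12.1 kcal/mol, and the exo substituted carbon at carbon path, 12.6 kcal/mol, about the same.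

Inside the nitrogen pair, the barrier in electronic energy above the separated molecules at ωB97M-V/def2-TZVP//B3LYP-D3(BJ)/def2-SVP in the gas phase of the exo substituted carbon at nitrogen path and that of the endo substituted carbon at nitrogen path lie 0.1 kcal/mol apart, which counts as about the same. The exo substituted carbon at nitrogen path and the endo substituted carbon at nitrogen path lie too close to name a winner. Setting the other orientation beside this one, the barrier in electronic energy above the separated molecules at ωB97M-V/def2-TZVP//B3LYP-D3(BJ)/def2-SVP in the gas phase of the exo substituted carbon at carbon path lies 7.6 kcal/mol above that of the exo substituted carbon at nitrogen path. With the endo substituted carbon at carbon path in view, the barrier in electronic energy above the separated molecules at ωB97M-V/def2-TZVP//B3LYP-D3(BJ)/def2-SVP in the gas phase of the exo substituted carbon at nitrogen path lies 7.1 kcal/mol below that of the endo substituted carbon at carbon path. Over the whole series the calculation shows a range of 7.6 kcal/mol between the lowest and the highest value of the barrier in electronic energy above the separated molecules at ωB97M-V/def2-TZVP//B3LYP-D3(BJ)/def2-SVP in the gas phase in the series.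

The transition states themselves are the next question, and for them bond orders are Wiberg bond orders in the IAO basis and charges are IAO charges, at B3LYP-D3(BJ)/def2-SVP. The transition state is early in all four paths. For the two exo paths, on average the two forming bonds stand at 36% of their change in bond order at the transition state of the exo substituted carbon at carbon path, and on average the two forming bonds stand at 22% of their change in bond order at the transition state of the exo substituted carbon at nitrogen path. For the two endo paths, on average the two forming bonds stand at 33% of their change in bond order at the transition state of the endo substituted carbon at carbon path, and on average the two forming bonds stand at 26% of their change in bond order at the transition state of the endo substituted carbon at nitrogen path. As for the balance between the two forming bonds, in rising order of the synchronicity at the transition state: the exo substituted carbon at nitrogen path, 0.63; the endo substituted carbon at nitrogen path, 0.70; the endo substituted carbon at carbon path, 0.93, and the exo substituted carbon at carbon path, 0.93, about the same. C8-C4 and N1-C7 are about equally far along at the transition state of the endo substituted carbon at carbon path, and at the transition state of the exo substituted carbon at nitrogen path, C8-C7 is further along than N1-C4.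

Charges at the transition state come next, starting with C8. One pair of paths shows a charge of -0.18 e on C8 at the transition state of the exo substituted carbon at carbon path and a charge of -0.19 e on C8 at the transition state of the endo substituted carbon at carbon path. The other pair shows a charge of -0.13 e on C8 at the transition state of the exo substituted carbon at nitrogen path and a charge of -0.16 e on C8 at the transition state of the endo substituted carbon at nitrogen path. Does the charge on C8 at the transition state go along with the barrier here?

Among the four paths, in every pair that differs in both, the lower barrier in electronic energy above the separated molecules at ωB97M-V/def2-TZVP//B3LYP-D3(BJ)/def2-SVP in the gas phase goes with the less negative charge on C8 at the transition state; in one further pair the barrier differs though that charge does not.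

Now the charge on N1. One pair of paths shows a charge of -0.30 e on N1 at the transition state of the exo substituted carbon at carbon path and a charge of -0.29 e on N1 at the transition state of the endo substituted carbon at carbon path. The other pair shows a charge of -0.39 e on N1 at the transition state of the exo substituted carbon at nitrogen path and a charge of -0.37 e on N1 at the transition state of the endo substituted carbon at nitrogen path. Does the charge on N1 at the transition state go along with the barrier here?

Among the four paths, in every pair that differs in both, the lower barrier in electronic energy above the separated molecules at ωB97M-V/def2-TZVP//B3LYP-D3(BJ)/def2-SVP in the gas phase goes with the more negative charge on N1 at the transition state.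

Next come the reaction energies. In the calculation, in rising order of the reaction energy in electronic energy between the separate, relaxed molecules of the two sides at ωB97M-V/def2-TZVP//B3LYP-D3(BJ)/def2-SVP in the gas phase: the endo substituted carbon at nitrogen path, -54.4 kcal/mol, and the exo substituted carbon at nitrogen path, -54.4 kcal/mol, about the same; the endo substituted carbon at carbon path, -48.6 kcal/mol, and the exo substituted carbon at carbon path, -48.6 kcal/mol, about the same. Does the reaction energy go along with the barrier here?

Among the four paths, in every pair that differs in both, the lower barrier in electronic energy above the separated molecules at ωB97M-V/def2-TZVP//B3LYP-D3(BJ)/def2-SVP in the gas phase goes with the lower reaction energy between the separate, relaxed molecules of the two sides.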